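What does "the barrier" of the step `COC(=O)OC[C:4]#[CH:3].C1CO[BH:6]O1>>COC(=O)OC[C:4](=[CH2:3])[B:6]1OCCO1` amount to, and in which forms can it be quoted?

C3 is the terminal carbon of the triple bond and carries one hydrogen. C4, its neighbour, carries the methylene group that leads through oxygen to the methyl carbonate. The borane `[BH:6]1OCCO1` is a five-membered ring. B6 bears H6 and two ring oxygens. C4-B6 and C3-H6 are the new bonds, B6-H6 breaks, and C4-C3 is drawn triple on the left and double on the right.

As drawn, from left to right, this step is a hydroboration of an alkyne by a free monomeric borane, boron and hydrogen adding to one side over four centres.

How high does the saddle point stand above the separated molecules? How does that height move from one kind of energy to the next, and from one method to another?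

Energies here follow one convention: the setting, unless another is named: electronic energy, ωB97M-V/def2-TZVP//B3LYP-D3(BJ)/def2-SVP, the gas phase, with a barrier measured from the separated molecules. The calculation gives a barrier that comes to 32.8 kcal/mol in electronic energy above the separated molecules at ωB97M-V/def2-TZVP//B3LYP-D3(BJ)/def2-SVP in the gas phase.

With zero-point energy, the step has a barrier that comes to 32.8 kcal/mol in electronic energy with zero-point energy above the separated molecules at ωB97M-V/def2-TZVP//B3LYP-D3(BJ)/def2-SVP in the gas phase. Enthalpy brings a barrier that comes to 32.3 kcal/mol in enthalpy above the separated molecules at ωB97M-V/def2-TZVP//B3LYP-D3(BJ)/def2-SVP in the gas phase. Free energy then yields a barrier that comes to 44.9 kcal/mol in free energy (harmonic, 1 atm) above the separated molecules at ωB97M-V/def2-TZVP//B3LYP-D3(BJ)/def2-SVP in the gas phase. The treatment of the low modes is the next choice, and it leads to a barrier that comes to 45.6 kcal/mol in free energy (low modes after Grimme, 1 atm) above the separated molecules at ωB97M-V/def2-TZVP//B3LYP-D3(BJ)/def2-SVP in the gas phase.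

The standard state of a free energy for dissolved molecules is the fixed reference concentration, chosen by convention, at which every species is counted. On that reference the harmonic treatment comes out as a barrier that comes to 43.0 kcal/mol in free energy (harmonic, 1 M) above the separated molecules at ωB97M-V/def2-TZVP//B3LYP-D3(BJ)/def2-SVP in the gas phase. The low-mode treatment stands at a barrier that comes to 43.7 kcal/mol in free energy (low modes after Grimme, 1 M) above the separated molecules at ωB97M-V/def2-TZVP//B3LYP-D3(BJ)/def2-SVP in the gas phase.

What happens when the structures stay as they are and only the method for the energy changes? Keeping the structures of the saddle point and of the minima on both sides as B3LYP-D3(BJ)/def2-SVP gave them, the barrier in electronic energy above the separated molecules in the gas phase is 30.1 kcal/mol at B3LYP-D3(BJ)/def2-SVP, 30.9 kcal/mol at M06-2X/6-31G(d), 32.7 kcal/mol at ωB97X-D/6-311+G(d,p), 28.5 kcal/mol at ωB97X-D/def2-SVP and 32.8 kcal/mol at ωB97M-V/def2-TZVP.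

Each method also has its distance from the one that built the geometries. Taken one by one, with B3LYP-D3(BJ)/def2-SVP as the reference, M06-2X/6-31G(d)//B3LYP-D3(BJ)/def2-SVP moves the barrier, counted from the separated molecules, by no more than 0.8 kcal/mol, in electronic energy in the gas phase: the two values count as about the same. Next, with B3LYP-D3(BJ)/def2-SVP as the reference, ωB97X-D/6-311+G(d,p)//B3LYP-D3(BJ)/def2-SVP gives a barrier, counted from the separated molecules, that is 2.6 kcal/mol higher, in electronic energy in the gas phase. The third case is this: with B3LYP-D3(BJ)/def2-SVP as the reference, ωB97X-D/def2-SVP//B3LYP-D3(BJ)/def2-SVP gives a barrier, counted from the separated molecules, that is 1.6 kcal/mol lower, in electronic energy in the gas phase.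

The surrounding medium is the last thing varied. At B3LYP-D3(BJ)/def2-SVP, in electronic energy, a conductor-like polarizable continuum model of acetonitrile in place of the gas phase moves the barrier, counted from the separated molecules, by 0.2 kcal/mol: the two values count as about the same; at B3LYP-D3(BJ)/def2-SVP, in electronic energy, the SMD (solvation model based on density) continuum model of acetonitrile in place of the gas phase moves the barrier, counted from the separated molecules, by 0.1 kcal/mol: the two values count as about the same. At B3LYP-D3(BJ)/def2-SVP, in electronic energy, a conductor-like polarizable continuum model of toluene in place of the gas phase moves the barrier, counted from the separated molecules, by 0.1 kcal/mol: the two values count as about the same; at B3LYP-D3(BJ)/def2-SVP, in electronic energy, the SMD (solvation model based on density) continuum model of toluene in place of the gas phase moves the barrier, counted from the separated molecules, by 0.0 kcal/mol: the two values count as about the same.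

The step leads to the vinyl boronate `C=C(COC(=O)OC)B1OCCO1`. The path ends with a reaction energy of -47.4 kcal/mol in electronic energy between the minima at the two ends of the path at ωB97M-V/def2-TZVP//B3LYP-D3(BJ)/def2-SVP in the gas phase. The geometry's own method has a reaction energy of -49.5 kcal/mol in electronic energy between the minima at the two ends of the path at B3LYP-D3(BJ)/def2-SVP in the gas phase.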